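`O=[C:3]=[CH:8]F.COC[CH:6]=[O:5]>>COC[C@H:6]1[C@@H:8](F)[C:3](=O)[O:5]1`

`O=[C:3]=[CH:8]F.C[CH:6]=[O:5]>>C[C@H:6]1[C@@H:8](F)[C:3](=O)[O:5]1`

Read from left to right, both reactions drawn here are of one class: each is a [2+2] cycloaddition of a ketene with a carbonyl compound to a beta-lactone.

Start with the single change: the group on C6 is a methoxymethyl group in the methoxymethyl member and a methyl group in the methyl member. C6 is the aldehyde carbon, double-bonded to O5, and it gains a bond in the reaction, so the changed group sits directly on a reacting atom. The methoxymethyl group is attached to C6 through its methylene carbon, and the ether oxygen is on that methylene. The other partner is fluoroketene in both: C3 is the ketene carbon that carries the oxygen, and C8 carries the fluorine and one hydrogen. Two bonds form: C8-C6 and C3-O5. C8-C3 drops to a single bond, and C6-O5 drops to a single bond. The products are four-membered rings with the ring atoms O5, C3, C8 and C6. Fluorine is on C8, C3 keeps its carbonyl oxygen, and C6 carries the methoxymethyl or methyl group.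

Each structure is optimised at B3LYP-D3(BJ)/def2-SVP, and the harmonic frequencies are computed on it at the same level; the barriers are told at B3LYP-D3(BJ)/def2-SVP, in the gas phase, all of them; a barrier means, for both members, the height above the separated molecules; a gap is called only where it is larger than 1.0 kcal/mol; zero-point-corrected means that the zero-point energy of the harmonic vibrations is added to the electronic energy.

In electronic energy, the methoxymethyl member has a barrier of 7.8 kcal/mol and the methyl member one of 9.1 kcal/mol: the two lie 1.3 kcal/mol apart, and the methoxymethyl member has the lower barrier.

In the zero-point-corrected energy one finds a barrier of 9.6 kcal/mol for the methoxymethyl member and of 11.1 kcal/mol for the methyl member; the gap is 1.5 kcal/mol, and the lower barrier is the methoxymethyl member's.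

The change from electronic energy to the zero-point-corrected energy moves the methoxymethyl member's barrier by +1.8 kcal/mol and the methyl member's by +2.0 kcal/mol; the gap between the two, counted as the methyl member's barrier less the methoxymethyl member's, changes from +1.3 kcal/mol to +1.5 kcal/mol, by 0.2 kcal/mol.

Across 461 counted pairs of 357 reactions in this class, the median size of a barrier's move is 1.6 kcal/mol, that of a gap's move 0.1 kcal/mol; 0.3 kcal/mol or less holds for eight of ten gaps; where the gap is called in electronic energy, in 338 pairs, the order holds in the zero-point-corrected energy in 333, turns in none and is too close to call in 5; this pair is one of those counted.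

With a further pair of the class in view, carry the gap over from electronic energy to the zero-point-corrected energy unchanged and allow 0.3 kcal/mol, which covers eight cases of ten; a barrier by itself moves by 1.6 kcal/mol in the median, at least twice as far as a gap (0.1 kcal/mol); how true the harmonic treatment is lies outside these numbers.

For this pair the gap's move is 0.2 kcal/mol: within the 0.3 kcal/mol of eight in ten; the pair's order holds: the methoxymethyl member has the lower barrier in electronic energy and in the zero-point-corrected energy.

How often such an estimate holds was counted on some computed cases of the class; for further cases it may hold less often.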